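The reaction as drawn, `C/[C:1](CC#N)=[S+:4]\[O-:3].FC(F)(F)[C:2]#[C:5]C(F)(F)F>>C[C@@:1]1(CC#N)[S:4][O:3][C:5](C(F)(F)F)=[C:2]1C(F)(F)F`, puts a methyl group and a cyanomethyl group on C1, and one trifluoromethyl group on each of C2 and C5. The cyano group stands one carbon away from C1, at the end of a methylene link. C1 is doubly bonded to S4, which carries a formal positive charge, and S4 is singly bonded to O3, which carries a formal negative charge. S4 and O3 bear no other group. In the second molecule C2 and C5 are joined by a triple bond, and its two ends carry the same group, so the two carbons differ by their labels alone.

The step drawn here, read from left to right, is a 1,3-dipolar cycloaddition of a sulfine (a thiocarbonyl oxide) to an alkyne.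

The sulfine brings the three atoms C1, S4 and O3 to the step, and the alkyne brings the two atoms C2 and C5. Two bonds form: C1-C2 joins the carbon end of the sulfine to one alkyne carbon, and O3-C5 joins its oxygen end to the other. C1-S4 drops to a single bond. C2-C5 goes from the triple bond of the alkyne to the double bond of the product. S4-O3 is drawn as a single bond on both sides.

The product is a five-membered ring, and its atoms run C1, S4, O3, C5, C2 and back to C1. It carries no formal charges. C1 now holds four different partners: the methyl group, the cyanomethyl group, S4 and C2, and it is drawn with a defined configuration. C5 holds O3 and one trifluoromethyl group, C2 holds C1 and the other, and the double bond between these two carbons lies within the ring. The methyl, cyano and trifluoromethyl groups pass through the step as drawn, with their own bonds unchanged.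

At the saddle point the reacting atoms C1, C2, C5, O3 and S4 form a ring of five atoms. The path was followed from that point down to both ends, and the question now is where along the path the saddle point lies.

Counted from the complex of the two partners, the energies are electronic, at B3LYP-D3(BJ)/def2-SVP in the gas phase; how far a bond has come is measured by the share made of its change in Wiberg bond order from end to end of the path. The barrier comes to 16.0 kcal/mol, the reaction energy to -57.6 kcal/mol. At the saddle point C1-C2 measures 2.40 Å (bond order 0.26) and O3-C5 measures 1.98 Å (bond order 0.36). The 405 steps of its class, computed alike, have a median of 30% for how far the two forming bonds have come at the saddle point, and eight of ten lie between 28% and 31%; here it is 29% on the mean: this step lies at the lower edge of that span, within a point of its end. Halved at the median of their reaction energies, -57.5 kcal/mol, these steps show a median of 29% at the saddle points of the more downhill half and of 30% in the other half: within a point of each other: in this class the two halves do not part; this step is of the more downhill half. Its class beside two others computed alike, in the order of their median reaction energies; each gives that median and the median of how far the bonds have come at the saddle points: this step's class, 405 steps: -57.5 kcal/mol, 30%; a ring closure of an alpha-diazoimine to a 1,2,3-triazole, 54 steps: -22.4 kcal/mol, 20%; a four-electron ring opening of a 1-azetine, 284 steps: -6.2 kcal/mol, 46%. In this step's class the bonds have come within 2 points of the class's median in eight of ten or more of the steps: so much to allow for on a next step of the class. A basis as small as def2-SVP describes oxidised sulfur poorly. With the geometries unchanged, a better level, ωB97M-V/def2-TZVP, gives this step a barrier of 22.4 kcal/mol and a reaction energy of -49.8 kcal/mol. At ωB97M-V/def2-TZVP the median reaction energy for this step's class would be about -50 kcal/mol in place of -57.5 kcal/mol.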